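Seeing `C1[N:8](CCC[CH2:9][Br:7])[C@H](C)CN(c2ccc(c3ccoc32)C(F)(F)F)C1>>C1N(C[C@H]([N+:8]2([CH2:9]CCC2)C1)C)c1ccc(c2ccoc21)C(F)(F)F.[Br-:7]`, the forecaster thought of charge. A neutral molecule would become a separated cation and anion, and that charge should develop with nothing around it to stabilize it.

The change drawn is a displacement of bromide by an amine of the same chain, which closes a ring.

N8 carries a chain of four carbons, and the far carbon of that chain, C9, bears Br7. N8-C9 forms and C9-Br7 breaks. In the product a five-membered ring shares one nitrogen with the six-membered ring.

How high should the barrier be? The forecaster reasoned that the developing charge would strongly penalize the transition state. Other features should work against that penalty. Bromide should be a good leaving group. C9 should be an unhindered primary carbon, and N8 should be a fairly basic amine. Closing a five-membered ring should carry little cost. The aryl ring with its trifluoromethyl group should have only a small effect from the distant nitrogen.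

What should the changing bonds look like at the saddle point? The forecaster reasoned that the ion pair would gain electrostatic stabilization only with C9-Br7 much stretched. N8-C9 should be fairly short there. It should also be clearly longer than a finished ammonium bond.

A neural network potential named OrbMol v2 yielded both energies and geometries. For the energies, values are gas-phase electronic energy, measured from the reactant-side minimum, except where stated.

How high does the barrier lie, then? The calculation arrives at a barrier of 26.0 kcal/mol. The blind guess of 24.0 kcal/mol for the barrier turned out 2.0 kcal/mol too low. For the energy balance of the step, the computed figure is a reaction energy of 6.1 kcal/mol from one end of the path to the other, with the products together as an ion pair. The path was traced from a single starting conformer.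

Which distances describe the bond to bromine? The reactant has a C9-Br7 distance of 1.95 Å in the path's first minimum. The saddle point shows a C9-Br7 distance of 2.54 Å in the transition structure. The forecast of 2.55 Å for C9-Br7 turned out 0.01 Å too long.

How much bonding do the two changing bonds carry at the saddle point? Bond orders are Wiberg values, computed with GFN2-xTB. The computed structure shows a bond order of 0.36 for N8-C9 at the transition state and a bond order of 0.52 for C9-Br7.

The remaining question is the length of the new bond. In the product the calculation gives N8-C9 of length 1.52 Å at the path's end. The saddle point has an N8-C9 separation of 1.99 Å at the saddle point. The guess of 2.05 Å for N8-C9 proved 0.06 Å too long. The potential approximates ωB97M-V in def2-TZVPD. The uphill reaction energy belongs to the gas phase. A polar solvent stabilises the ammonium and bromide ions, and there such a ring closure runs downhill.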